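The alkene `CN(C)C(=O)[CH:1]=[CH2:6]` carries a dimethylamide group on C1, joined through its carbonyl carbon, and C6, the other alkene carbon, is a methylene end with two hydrogens. The second reactant is nitrous oxide, `[N-:3]=[N+:4]=[O:9]`, a chain of three atoms with O9 at one end, N3 at the other and N4 in the middle, drawn with a negative formal charge on N3 and a positive one on N4. The reaction as drawn is `[N-:3]=[N+:4]=[O:9].CN(C)C(=O)[CH:1]=[CH2:6]>>CN(C)C(=O)[C@H:1]1[O:9][N:4]=[N:3][CH2:6]1`. The step drawn here, read from left to right, is a 1,3-dipolar cycloaddition of nitrous oxide to an alkene. The product `CN(C)C(=O)[C@H:1]1[O:9][N:4]=[N:3][CH2:6]1` is a single neutral molecule with a five-membered ring, made up of C1, O9, N4, N3 and C6 in that order. Two bonds are new on the product side: O9-C1 joins the oxygen end of the chain to the carbon bearing the dimethylamide group, and N3-C6 joins the terminal nitrogen to the methylene end. No atom leaves either reactant. The alkene double bond C1-C6 drops to a single bond, and O9-N4 drops to a single bond. The product bears no formal charges, and the one double bond of its ring joins the two nitrogens. C1 bears four different groups, namely hydrogen, O9, C6 and the carbonyl carbon, and is drawn as a stereocentre of defined configuration. All energies are electronic energies in the gas phase; by reaction energy is meant the difference between the separate, relaxed molecules of the two sides; the geometries come from B3LYP-D3(BJ)/def2-SVP and stay the same at both levels. This step's reaction energy reads -10.9 kcal/mol at M06-2X/def2-TZVP and -12.6 kcal/mol at ωB97M-V/def2-TZVP; that is a shift of -1.7 kcal/mol. Over 152 counted steps of this class, the shift has its median at -2.5 kcal/mol; -3.0 kcal/mol to -1.8 kcal/mol holds eight of ten; among those counted, this step lies over that span. With a further step of this class in hand, its reaction energy at M06-2X/def2-TZVP less 2.5 kcal/mol stands for the one at ωB97M-V/def2-TZVP, with a margin of 0.7 kcal/mol, as far as that span reaches from the median; such a margin covers the move from one level to the other and says nothing of the error left at the second. On this step: -10.9 kcal/mol less 2.5 kcal/mol gives -13.4 kcal/mol; at ωB97M-V/def2-TZVP the calculation gives -12.6 kcal/mol, a gap of 0.8 kcal/mol, outside the margin.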